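`COc1ccc(/[CH:1]=[N+:4](/C)[O-:5])cc1.FC(F)[C:3]#[CH:7]`

Look at the structures with me before anything else. C1 carries a para-methoxyphenyl ring and one hydrogen, and it is double-bonded to N4. N4 bears a methyl group and a formal positive charge, and O5 on N4 bears a formal negative charge. On the alkyne, C3 carries the difluoromethyl group and C7 carries a hydrogen. Here is the step as drawn: `COc1ccc(/[CH:1]=[N+:4](/C)[O-:5])cc1.FC(F)[C:3]#[CH:7]>>COc1ccc([C@H:1]2[N:4](C)[O:5][C:3](C(F)F)=[CH:7]2)cc1`. As drawn, from left to right, this step is a 1,3-dipolar cycloaddition of a nitrone to an alkyne.

What must change? C1-C7 forms and O5-C3 forms, so a ring of five atoms closes. C1-N4 drops to a single bond, and C7-C3 drops to a double bond.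

How hard should that be? The forecaster reasoned that the alkyne would have to bend both substituents out of line and that its pi system would be stiff. The difluoromethyl group should help by narrowing the frontier orbital gap, and the para-methoxyphenyl group should raise the donor orbital of the nitrone. The forecaster expected a cost from the aryl conjugation lost at the transition state and from the methyl on nitrogen. The forecaster reasoned that the step would run strongly downhill because the alkyne pi bond would be weak relative to the sigma bonds formed. It expected the lost conjugation and the weak nitrogen-oxygen bond that would remain to pay back part of that.

One convention now: unless something else is named, an energy here is an electronic energy at ωB97M-V/def2-TZVP on geometries from B3LYP-D3(BJ)/def2-SVP in the gas phase and a barrier is counted from the separated molecules. How high is the saddle point? The calculation gives an 11.8 kcal/mol barrier in electronic energy above the separated molecules at ωB97M-V/def2-TZVP//B3LYP-D3(BJ)/def2-SVP in the gas phase. The blind forecast of 16.0 kcal/mol for the barrier in electronic energy above the separated molecules at ωB97M-V/def2-TZVP//B3LYP-D3(BJ)/def2-SVP in the gas phase turned out 4.2 kcal/mol too high.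

Which kind of energy do you want? Add zero-point energy and you read a 12.6 kcal/mol barrier in electronic energy with zero-point energy above the separated molecules at ωB97M-V/def2-TZVP//B3LYP-D3(BJ)/def2-SVP in the gas phase. Enthalpy brings a 12.2 kcal/mol barrier in enthalpy above the separated molecules at ωB97M-V/def2-TZVP//B3LYP-D3(BJ)/def2-SVP in the gas phase. Free energy brings a 25.1 kcal/mol barrier in free energy (harmonic, 1 atm) above the separated molecules at ωB97M-V/def2-TZVP//B3LYP-D3(BJ)/def2-SVP in the gas phase.

In the treatment after Grimme, each vibration's entropy lies between that of a harmonic oscillator and that of a free rotor, the softer the vibration the closer to the rotor, while zero-point energy and enthalpy stay harmonic. With it you get a 26.2 kcal/mol barrier in free energy (low modes after Grimme, 1 atm) above the separated molecules at ωB97M-V/def2-TZVP//B3LYP-D3(BJ)/def2-SVP in the gas phase. Move the standard state and the harmonic treatment has a 23.2 kcal/mol barrier in free energy (harmonic, 1 M) above the separated molecules at ωB97M-V/def2-TZVP//B3LYP-D3(BJ)/def2-SVP in the gas phase. The Grimme treatment then has a 24.4 kcal/mol barrier in free energy (low modes after Grimme, 1 M) above the separated molecules at ωB97M-V/def2-TZVP//B3LYP-D3(BJ)/def2-SVP in the gas phase.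

From where do you count? The two partners also form a complex at the reactant end of the path. That zero carries a 19.7 kcal/mol barrier in electronic energy above the complex of the two partners at ωB97M-V/def2-TZVP//B3LYP-D3(BJ)/def2-SVP in the gas phase. In free energy it carries a 22.2 kcal/mol barrier in free energy (harmonic, 1 atm) above the complex of the two partners at ωB97M-V/def2-TZVP//B3LYP-D3(BJ)/def2-SVP in the gas phase. How far apart do the two zeros lie? Counted from the complex of the two partners the barrier in electronic energy at B3LYP-D3(BJ)/def2-SVP in the gas phase is 11.1 kcal/mol higher than counted from the separated molecules. The depth of the complex is no sharp number here: in a double-zeta basis close partners borrow each other's basis functions, and that lowers both the complex and the transition state by a few kcal/mol against the separated molecules.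

Where does the step lead? The path ends with a -41.1 kcal/mol reaction energy in electronic energy between the minima at the two ends of the path at ωB97M-V/def2-TZVP//B3LYP-D3(BJ)/def2-SVP in the gas phase. The geometry level has a -35.0 kcal/mol reaction energy in electronic energy between the minima at the two ends of the path at B3LYP-D3(BJ)/def2-SVP in the gas phase. The free molecules show a -49.1 kcal/mol reaction energy in electronic energy between the separate, relaxed molecules of the two sides at ωB97M-V/def2-TZVP//B3LYP-D3(BJ)/def2-SVP in the gas phase. The blind forecast of -40.0 kcal/mol for the reaction energy in electronic energy between the separate, relaxed molecules of the two sides at ωB97M-V/def2-TZVP//B3LYP-D3(BJ)/def2-SVP in the gas phase turned out 9.1 kcal/mol too high.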